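Notes to self on the proton shift in `C1N[C@H]1[C@H]1CO1`. What the forecaster could see: the two drawn structures, the list of bonds that change, and the method and medium of the calculation. What it could not see: any energy, any length, any charge from the calculation itself.

The structures as drawn are quick to read. The reactant `C1O[C@H]1[C@H:3]1C[NH:5]1` has two three-membered rings joined by a single bond, one holding an oxygen and one holding the nitrogen N5. C3 is the ring carbon that carries H3 and is bonded directly to N5. In the product `C1O[C@H]1[C-:3]1C[NH2+:5]1` the hydrogen sits on nitrogen. C3-H3 breaks and N5-H3 forms. C3 is drawn with a formal negative charge and N5 with a formal positive one. The three reacting atoms C3, N5 and H3 make up a ring of three atoms at the transition state.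

Now the forecast. The forecaster reasoned that the hydrogen would have to pass over the edge between two directly bonded atoms. It reasoned that both partial bonds would be poorly aligned in such a bent three-center arrangement, so the shift should be expensive. The forecaster argued that separating charge with no surrounding medium to help should put the product high above the reactant. It thought that the ring carbon could hold the negative charge somewhat, and that the positive nitrogen next to it might help, but it expected these effects to temper the cost only slightly. The forecaster concluded that the barrier should lie only a little above the reaction energy. From that it expected a late transition state. It guessed that the breaking bond would be clearly stretched, and that the forming bond would still be somewhat longer than a finished bond of its kind.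

On to the calculation, geometry to begin with. The path runs in one stage. The calculation gives C3-H3 measuring 1.10 Å at the reactant end of the path, and N5-H3 measuring 1.02 Å at the product end of the path. At the saddle point it gives N5-H3 at 1.19 Å and C3-H3 at 1.37 Å at the transition state.

For bookkeeping on electrons: the charges are IAO charges and the bond orders are of Wiberg's kind, in the IAO basis, at B3LYP-D3(BJ)/def2-SVP. The calculation gives N5-H3 with a bond order of 0.50 at the transition state and C3-H3 with a bond order of 0.39. As for the overall position, on average the two forming and breaking bonds stand at 57% of their change in bond order. The carbon goes from -0.05 e on C3 at the reactant end of the path to -0.24 e on C3 at the transition state. The hydrogen goes from 0.14 e on H3 at the reactant end of the path to 0.27 e on H3 at the transition state.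

Energies next, and the convention for them: the level is ωB97M-V/def2-TZVP//B3LYP-D3(BJ)/def2-SVP in the gas phase and the energies are given in electronic energy, unless something else is named; a barrier is counted from the minimum at the reactant end of the path. The calculation gives a barrier of 64.3 kcal/mol in electronic energy above the minimum at the reactant end of the path at ωB97M-V/def2-TZVP//B3LYP-D3(BJ)/def2-SVP in the gas phase. For the whole step it gives a reaction energy of 45.2 kcal/mol in electronic energy between the minima at the two ends of the path at ωB97M-V/def2-TZVP//B3LYP-D3(BJ)/def2-SVP in the gas phase. At this level the barrier lies further above the reaction energy than the forecaster expected.

Verdicts, item by item. On the height: the blind forecast of 68.0 kcal/mol for the barrier in electronic energy above the minimum at the reactant end of the path at ωB97M-V/def2-TZVP//B3LYP-D3(BJ)/def2-SVP in the gas phase came out 3.7 kcal/mol too high. On where the saddle point lies along the path: the blind forecast that the transition state would be late does not hold: the transition state is central. On the forming bond: the blind forecast of 1.22 Å for N5-H3 at the transition state came out 0.03 Å too long, which counts as a hit. On the breaking bond: the forecast of 1.38 Å for C3-H3 came out 0.01 Å too long, which counts as a hit.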